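`CC(=O)O/[CH:8]=[CH:7]\[CH:3]=[CH2:4].O=C[CH:6]=[CH2:9]`

What sits on the reacting atoms? Each member has a diene chain of four carbons, C8, C7, C3 and C4, with double bonds between C8 and C7 and between C3 and C4. C4 is a bare methylene end, and C8 carries the group that varies. The partner is the same throughout, `[CH2:9]=[CH:6]C=O`. Its C6 bears the aldehyde group and its C9 is a methylene end.

Written out for the acetoxy member, the step is `CC(=O)O/[CH:8]=[CH:7]\[CH:3]=[CH2:4].O=C[CH:6]=[CH2:9]>>CC(=O)O[C@H:8]1[CH:7]=[CH:3][CH2:4][C@H:6](C=O)[CH2:9]1`. Two bonds form, C4-C6 and C8-C9, and the reacting atoms make a ring of six atoms at the transition state. C3-C7 rises to a double bond, while C4-C3, C7-C8 and C6-C9 each drop to a single bond. The product is a six-membered ring with one double bond. The varied group stays on C8 and the aldehyde group on C6, with C9 between them.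

What differs from member to member? Only the atom and group on C8. In the acetoxy member `[CH2:4]=[CH:3]/[CH:7]=[CH:8]\OC(C)=O` and the methoxy member `[CH2:4]=[CH:3]/[CH:7]=[CH:8]\OC`, an oxygen atom joins the group to C8. That oxygen carries a carbonyl carbon in the first and a methyl group in the second. The chloro member `[CH2:4]=[CH:3]/[CH:7]=[CH:8]\Cl` has a chlorine atom on C8, and the cyano member `C=C/C=C\C#N` has the carbon of a cyano group there.

How should the group on C8 bear on the climb? The forecaster reasoned that the aldehyde group would pull density out of the partner's double bond. It argued that anything raising the diene's filled frontier orbital would then speed the reaction. The forecaster expected that the methoxy group would give the lowest barrier through donation from its oxygen lone pair. It reasoned that the acetoxy group would come second since its lone pair would also be shared with the ester carbonyl. The forecaster judged that the chloro group would sit third, with weak donation set against an inductive pull. The forecaster expected that the cyano group would come last as an acceptor that would leave both partners poor in electrons.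

How high are the climbs? Barriers are counted from the separated molecules; unless something else is named they are given in electronic energy, in the gas phase, at ωB97M-V/def2-TZVP//B3LYP-D3(BJ)/def2-SVP. The blind forecast that the barriers would rise in the order the methoxy member, the acetoxy member, the chloro member and the cyano member does not hold: in rising order of the barrier in electronic energy above the separated molecules at ωB97M-V/def2-TZVP//B3LYP-D3(BJ)/def2-SVP in the gas phase: the acetoxy member, 19.9 kcal/mol, and the cyano member, 19.9 kcal/mol, and the methoxy member, 20.4 kcal/mol, about the same; the chloro member, 22.3 kcal/mol. The computed values span a range of 2.4 kcal/mol between the lowest and the highest value of the barrier in electronic energy above the separated molecules at ωB97M-V/def2-TZVP//B3LYP-D3(BJ)/def2-SVP in the gas phase in the series.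

Which other quantity should be set beside these barriers? The reaction energy is the plainest candidate. In rising order of the reaction energy in electronic energy between the separate, relaxed molecules of the two sides at ωB97M-V/def2-TZVP//B3LYP-D3(BJ)/def2-SVP in the gas phase: the chloro member, -46.8 kcal/mol, and the acetoxy member, -46.1 kcal/mol, about the same; the methoxy member, -43.1 kcal/mol, and the cyano member, -42.7 kcal/mol, about the same.

Next comes the geometry of the transition states. In rising order of the length of C8-C9 at the transition state: the acetoxy member, 2.06 Å, and the methoxy member, 2.08 Å, and the chloro member, 2.09 Å, about the same; the cyano member, 2.16 Å. For the two groups joined through oxygen, C4-C6 at the transition state of the acetoxy member, 2.48 Å, is longer than C8-C9, 2.06 Å, and C8-C9 at the transition state of the methoxy member, 2.08 Å, is shorter than C4-C6, 2.42 Å. In the optimised structures of the other two, C4-C6 at the transition state of the chloro member, 2.52 Å, is longer than C8-C9, 2.09 Å, and C4-C6 at the transition state of the cyano member, 2.39 Å, is longer than C8-C9, 2.16 Å.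

Bond orders can now be added to the distances: by bond order is meant the Wiberg bond order in the IAO basis, at B3LYP-D3(BJ)/def2-SVP. In the calculation, the transition state is early in all four members. For the two groups joined through oxygen, the two forming bonds have made 36% of their change in bond order on average at the transition state of the acetoxy member, and the two forming bonds have made 37% of their change in bond order on average at the transition state of the methoxy member. For the other pair, the two forming bonds have made 34% of their change in bond order on average at the transition state of the chloro member, and the two forming bonds have made 35% of their change in bond order on average at the transition state of the cyano member. Three members also have a computed ranking of their two bonds. At the transition state of the acetoxy member, C8-C9 is further along than C4-C6, and at the transition state of the methoxy member, C4-C6 is less advanced than C8-C9. Likewise, at the transition state of the chloro member, C8-C9 is further along than C4-C6.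

How evenly do the two bonds change? The calculation assigns a synchronicity of 0.71 at the transition state of the chloro member and a synchronicity of 0.74 at the transition state of the acetoxy member. Beside these stand a synchronicity of 0.78 at the transition state of the methoxy member and a synchronicity of 0.83 at the transition state of the cyano member.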